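Seeing the two structures, the forecaster thought of a cycloaddition in which a five-membered ring with one oxygen supplies four carbons and an alkene supplies two. The ring is `N#C[c:9]1[cH:1][cH:7]o[cH:3]1` and the alkene is `[CH2:8]=[CH:6]C(=O)NC`; the product is `CNC(=O)[C@H:6]1[CH2:8][C@H:7]2[CH:1]=[C:9](C#N)[C@@H:3]1O2`, a bicycle in which the old ring oxygen has become the bridge. As drawn, C7-C8 forms and C3-C6 forms, C1-C9 rises to a double bond, and C8-C6 drops to a single bond. To keep the names straight, partner A is `N#C[c:9]1[cH:1][cH:7]o[cH:3]1`, which bears C1, C3, C7 and C9, and partner B is `[CH2:8]=[CH:6]C(=O)NC`, which bears C6 and C8.

The forecaster reasoned that the furan ring would have to give up part of its stabilisation on the way to the saddle point. It reasoned that this should make the reaction slower than that of an open-chain diene. The forecaster argued that the cyano group on C9 would pull electron density out of the ring, and that the alkene, bearing an amide group, should itself be short of electrons. Two partners of that kind were expected to be poorly suited to each other, so the forecaster expected the barrier to stand above that of a plain furan.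

On the two new bonds, the forecaster judged the methylene end C8 to be the more reactive and the more open end of the alkene. It reasoned that C6 would be held back by the amide group it carries. In the ring, C7 was expected to keep more of its donor character, since the forecaster pictured it as remote from the cyano group. C3, next to the cyano-bearing carbon, was expected to be depleted. The forecaster concluded that both effects should point one way, so that C7-C8 would be the shorter contact at the saddle point and C3-C6 the longer one. With both bonds pictured around the middle of their formation, the forecaster expected a central transition state.

Now to the optimised structures. The reacting atoms form a ring of six atoms at the saddle point, in the endo arrangement, with the amide carbonyl group s-cis to the alkene's double bond, and the path runs in one stage. The vibration that carries the system over the top appears as a single imaginary frequency of 543i cm-1. For the contact at the methylene end, the saddle-point geometry has C7-C8 measuring 2.00 Å at the transition state. The forecast of 2.15 Å for C7-C8 was 0.15 Å too long, which counts as a hit. The other contact, at the carbon bearing the amide group, comes out as C3-C6 measuring 2.24 Å. On that distance, the forecast of 2.45 Å for C3-C6 was 0.21 Å too long. In the finished bicycle the calculation finds C7-C8 measuring 1.56 Å at the product end of the path and C3-C6 measuring 1.58 Å.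

How much bonding is there at these distances? A word on definitions: the charges are IAO charges and the bond orders are of Wiberg's kind, in the IAO basis, at B3LYP-D3(BJ)/def2-SVP. The new bonds show up as C7-C8 with a bond order of 0.50 at the transition state and C3-C6 with a bond order of 0.37. Within partner A, the skeleton has C1-C9 with a bond order of 1.48, C7-C1 with a bond order of 1.27 and C9-C3 with a bond order of 1.24, while the alkene of partner B has C8-C6 with a bond order of 1.39. The two forming bonds have made 46% of their change in bond order on average. As for where the saddle point lies along the way, the blind forecast that the transition state would be central holds: the saddle point is central.

That leaves the energies, and the convention comes with them: what follows is electronic energy at ωB97M-V/def2-TZVP on geometries from B3LYP-D3(BJ)/def2-SVP in the gas phase wherever nothing else is named, with each barrier counted from the separated molecules. Bending the two molecules into shape has its price. The ring needs 23.1 kcal/mol of electronic energy to distort partner A into its transition-state shape at B3LYP-D3(BJ)/def2-SVP in the gas phase. The alkene needs 12.6 kcal/mol of electronic energy to distort partner B into its transition-state shape at B3LYP-D3(BJ)/def2-SVP in the gas phase. Set against these stands an electronic interaction energy of -21.5 kcal/mol between the two distorted partners at the transition state at B3LYP-D3(BJ)/def2-SVP in the gas phase. Across the whole reaction the calculation gives a -15.8 kcal/mol reaction energy in electronic energy between the separate, relaxed molecules of the two sides at ωB97M-V/def2-TZVP//B3LYP-D3(BJ)/def2-SVP in the gas phase. At the level used for the geometries the climb is a barrier of 14.3 kcal/mol in electronic energy above the separated molecules at B3LYP-D3(BJ)/def2-SVP in the gas phase. The single-point energies put it at a barrier of 18.2 kcal/mol in electronic energy above the separated molecules at ωB97M-V/def2-TZVP//B3LYP-D3(BJ)/def2-SVP in the gas phase. The blind forecast of 25.0 kcal/mol for the barrier in electronic energy above the separated molecules at ωB97M-V/def2-TZVP//B3LYP-D3(BJ)/def2-SVP in the gas phase was 6.8 kcal/mol too high.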